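In the reactant `C/[N:3]=[C:8](\N)[NH:9][C:6]#N` the carbon C8 bears three nitrogen atoms: N3, which carries a methyl group and is drawn with a double bond to C8; an amino group that takes no part in the change; and N9, which carries one hydrogen and the cyano carbon C6. In the product `[H]/[N:9]=[C:8](\N)[N:3](C)[C:6]#N` the cyano group sits on N3 beside the methyl group, and N9 keeps only its hydrogen. Between the two drawings N3-C6 forms and N9-C6 breaks. C8-N3 drops to a single bond, and N9-C8 rises to a double bond. The reacting atoms N3, C8, N9 and C6 form a ring of four atoms at the transition state.

The forecaster reasoned that C6 would have to be partly bonded to both nitrogen atoms at once in a tight ring with unfavourable angles. It reasoned that the cyano group could take up negative charge and that the amino group on C8 would stabilise the positive part. The barrier was therefore expected to stand above that of a simple proton transfer but below that of an outright heterolysis. Both partial bonds were expected to be long and close to each other in length. The forecaster thought that N3-C6 would be slightly the longer, since it would come from a non-bonded distance and would have to contend with the methyl group on N3. The forecaster judged that the two sides would be about equally stable and that the lone pair on N9 would remain, so it expected N9-C6 to be further along than N3-C6.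

The RGD1 data set gives the saddle point and the energies: electronic energies at B3LYP-D3/TZVP in the gas phase, each side as the set optimised it. Ours, on the set's geometries, are the bond orders (Wiberg, IAO basis) and the IAO charges, at B3LYP-D3(BJ)/def2-SVP. The set assigned the saddle point to this reaction with a trained classifier, and it reports no path followed from it at a DFT level. At the four-membered ring the optimised geometry has lengths of 1.58 Å for N3-C6 and 1.60 Å for N9-C6 at the transition state. For the forming bond, the forecast of 1.88 Å for N3-C6 was 0.30 Å too long. The forecast of 1.82 Å for N9-C6 was 0.22 Å too long. The Wiberg analysis assigns an N3-C6 bond order of 0.71 and an N9-C6 bond order of 0.71. On how far each has come: N3-C6 stands at 66% of its change in bond order, and N9-C6 stands at 39% of its change in bond order. The comparison of the two: the blind forecast that N9-C6 would be further along than N3-C6 at the transition state is one that the numbers lean against: they put N3-C6 ahead, though not by enough on every measure for a firm call. As to where the saddle point lies between the two sides, the transition state is central. The climb comes out as a barrier above the reactant that comes to 44.0 kcal/mol. On this height, the blind forecast of 33.0 kcal/mol for the barrier was 11.0 kcal/mol too low. The two sides differ by a reaction energy of 1.9 kcal/mol. The way back has a reverse barrier of 42.1 kcal/mol above the product.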